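Take this step and look at what sits on the reacting atoms as drawn: `C[C:2](O)=[O:7].N[CH:1]=O>>C[C:2](O)([OH:7])[C:1](N)=O`. By its class are meant the steps of two public data sets, computed anew, that share its pattern of bonds formed, broken and changed in order between the same elements.

Start on the left of the arrow. The first molecule is acetic acid. Its carbon C2 carries a methyl group, a hydroxyl group and the doubly bonded oxygen O7. The second molecule is formamide. Its carbon C1 carries an amino group, a doubly bonded oxygen and the hydrogen H1. So both reacting carbons are carbonyl carbons, and each has a heteroatom group beside its carbonyl oxygen. What differs between them? C2 bears a carbon neighbour, the methyl group, and C1 bears a hydrogen.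

Which atoms take part in the change? There are four: C2 and O7 from acetic acid, C1 and H1 from formamide. The methyl group and the hydroxyl group stay on C2 as drawn, and the amino group and the carbonyl oxygen stay on C1.

Which bonds change? Read the two sides of the arrow against each other. C1-H1 breaks, and H1 ends up on O7, where O7-H1 is a new bond. C2-C1 is the other new bond, and it joins the two molecules into one. C2-O7 drops to a single bond.

What shape do the reacting atoms take on the way? At the saddle point they form a ring of four atoms: C2, O7, H1 and C1.

And what is new in the product? C2 now bears two hydroxyl groups, the methyl group and C1, while C1 keeps its amino group and its carbonyl oxygen and has C2 in place of H1.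

Gas phase, electronic energies, barriers from the separated molecules; the geometries come from B3LYP-D3(BJ)/def2-SVP. This step's barrier reads 73.9 kcal/mol at B3LYP/def2-SVP and 70.3 kcal/mol at B3LYP-D3(BJ)/def2-SVP, a move by -3.6 kcal/mol. Of its class 89 steps are computed alike: for them that move has a median of -4.8 kcal/mol, and eight of ten lie between -6.6 kcal/mol and -3.8 kcal/mol: this step lies over the upper end of that span. The barrier at B3LYP/def2-SVP with the class's median added came within 1.8 kcal/mol of the barrier at B3LYP-D3(BJ)/def2-SVP in eight of ten or more of these steps: allow for as much on a next step of the class. For this step too the sum came within the allowance: 69.1 kcal/mol, 1.2 kcal/mol from its barrier at B3LYP-D3(BJ)/def2-SVP; the allowance is the longer of the span's two sides, so a step beyond the span's nearer end can still lie within the allowance; without the median added the miss is 3.6 kcal/mol; this step is one of the 89 steps counted.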